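One bond has to be made and two have to be broken in this reaction: `CCC[CH2:3][CH2:5][S@:2](C)=[O:7]>>CCC[CH:3]=[CH2:5].C[S:2][OH:7]`. H3-O7 forms, H3-C3 breaks and C5-S2 breaks. Now take the drawing atom by atom with me. You start from `CCC[CH2:3][CH2:5][S@:2](C)=[O:7]`, an unbranched chain of five carbons with sulfur on its terminal carbon, C5. S2 carries three groups: that chain, a methyl group and O7. The sulfur is drawn with a defined configuration, and you will find no formal charge anywhere on the page. C3 is the neighbour of C5 along the chain. It carries two hydrogens in the reactant, H3 and a second one, and you can see that it has one left on the other side of the arrow.

That other side holds two molecules. One is `[CH2:5]=[CH:3]CCC`. There C3-C5 rises to a double bond, and C5 has become a methylene end. The other is `C[S:2][OH:7]`. In it S2 keeps its methyl group and O7, S2-O7 drops from a double to a single bond, and O7 now holds the former H3. Keep your eye on five atoms, then: C3, C5, S2, O7 and H3. The three carbons beyond C3 and the methyl group on sulfur are simply carried along.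

As drawn, from left to right, this step is a sulfoxide syn elimination.

Let us walk along the path. The bond orders are of Wiberg's kind, in the IAO basis. Unless something else is named, an energy here is an electronic energy at B3LYP-D3(BJ)/def2-SVP in the gas phase, and a barrier is counted from the minimum at the reactant end of the path. Look at the three bonds H3-O7, H3-C3 and C5-S2: 1% into the stretch of the path in which the bonds change, the electronic energy at B3LYP-D3(BJ)/def2-SVP in the gas phase stands at 5.2 kcal/mol above the minimum at the reactant end of the path; H3-O7 is 2.02 Å long (bond order 0.04), H3-C3 is 1.11 Å long (0.90), C5-S2 is 1.96 Å long (0.80).

How high is the barrier? The computed climb is a barrier in electronic energy above the minimum at the reactant end of the path at B3LYP-D3(BJ)/def2-SVP in the gas phase that comes to 23.7 kcal/mol. Beside it stands a barrier in electronic energy above the minimum at the reactant end of the path at ωB97M-V/def2-TZVP//B3LYP-D3(BJ)/def2-SVP in the gas phase that comes to 35.9 kcal/mol.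

Where does the transition state lie? The transition state comes at 51% of the stretch of the path in which the bonds change. And how far have the bond changes come there? Judged by how far the bond changes have come at the transition state, 51% on average (under 40% early, over 60% late), the transition state is central; the per cent of the stretch says where it lies on the way, which is another measure. Along the path the bonds change in one stage.

Back to your five atoms, and to H3 in particular: 51% into the stretch of the path in which the bonds change, the electronic energy at B3LYP-D3(BJ)/def2-SVP in the gas phase stands at 23.7 kcal/mol above the minimum at the reactant end of the path; H3-O7 is 1.29 Å long (bond order 0.41), H3-C3 is 1.33 Å long (0.47), C5-S2 is 2.43 Å long (0.41).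

The point at 51% of that stretch is not the path's end: its energy stands 22.6 kcal/mol above the minimum at the product end of the path. The calculation finds a 1.1 kcal/mol reaction energy in electronic energy between the minima at the two ends of the path at B3LYP-D3(BJ)/def2-SVP in the gas phase. Oxidised sulfur needs a larger basis than def2-SVP. On the same geometries the more reliable ωB97M-V/def2-TZVP gives this step a reaction energy of +11.2 kcal/mol.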